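`CC[C:1](C)=[C:8]=O.CCC(C)=[C:4]=[O:2]`

How high is the barrier when two molecules of this ketene join, how long are the two forming bonds at the transition state, and where along the path does that transition state stand?

The forecaster had the structures, the bonds that change, the level and the medium in front of it; it had no number of the calculation. The step drawn here, read from left to right, is a [2+2] cycloaddition of two ketenes to a 4-alkylidene beta-lactone (the diketene type). Partner A is `CCC(C)=C=O`, which bears C1 and C8, and partner B is `CCC(C)=C=O`, which bears O2 and C4. Both partners are the same molecule as drawn: a carbon bearing a methyl and an ethyl group, doubly bonded to a second carbon, which is doubly bonded to oxygen. In partner A the substituted carbon is C1 and the carbon next to the oxygen is C8. In partner B the carbon next to the oxygen is C4 and the oxygen is O2. Two bonds form, C1-C4 and C8-O2. C1-C8 drops to a single bond, and C4-O2 drops to a single bond. C4 keeps its double bond to the carbon that carries the methyl and ethyl groups of partner B. The oxygen on C8 stays a carbonyl oxygen. The drawn product holds a four-membered ring.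

From these structures the forecaster reasoned that C1 would act as the nucleophile and attack C4. It reasoned that O2 would swing round and close onto C8. The forecaster expected the carbon-carbon bond to drive the process, and it expected the carbon-oxygen bond to be only beginning at the transition state. The forecaster pictured C1-C4 as partly formed at that point. It expected the ring closure to lag at that point. The forecaster concluded that the transition state should sit early because the second bond would be barely engaged and the ketene units would still be nearly linear. The forecaster argued that two closed-shell cumulenes would have to distort out of linearity, which should make the step demanding. It thought the alkyl groups would lift the barrier above that of less substituted ketenes.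

Now the calculation, beginning with the energies. Unless something else is named, an energy here is an electronic energy at B3LYP-D3(BJ)/def2-TZVP on geometries from B3LYP-D3(BJ)/def2-SVP in the gas phase, and a barrier is counted from the separated molecules. The step as a whole carries a reaction energy of -29.8 kcal/mol in electronic energy between the separate, relaxed molecules of the two sides at B3LYP-D3(BJ)/def2-TZVP//B3LYP-D3(BJ)/def2-SVP in the gas phase. The climb comes out as a barrier of 23.7 kcal/mol in electronic energy above the separated molecules at B3LYP-D3(BJ)/def2-TZVP//B3LYP-D3(BJ)/def2-SVP in the gas phase. The blind forecast of 31.0 kcal/mol for the barrier in electronic energy above the separated molecules at B3LYP-D3(BJ)/def2-TZVP//B3LYP-D3(BJ)/def2-SVP in the gas phase lies 7.3 kcal/mol over the calculated value.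

The frontier orbitals of the pair come next. The gap from the HOMO of partner A to the LUMO of partner B at B3LYP-D3(BJ)/def2-SVP, 5.1 eV, and the gap from the HOMO of partner B to the LUMO of partner A at B3LYP-D3(BJ)/def2-SVP, 5.1 eV, are about the same.

The geometry is the next question. The saddle point carries a single imaginary frequency of 399i cm-1. Between the two carbons that join, the optimised structure has C1-C4 at 1.87 Å at the transition state. The forecast of 2.08 Å for C1-C4 is 0.21 Å longer than the calculated value. At the oxygen end of the ring, the calculation has C8-O2 at 2.35 Å. The forecast of 2.55 Å for C8-O2 is 0.20 Å longer than the calculated value. The path closes with C1-C4 at 1.52 Å at the product end of the path and C8-O2 at 1.38 Å. Of the stretching of the two forming bonds in the imaginary mode, C1-C4 makes up 66%.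

How far each bond has come is a matter of electron count and not of distance alone. By bond order is meant the Wiberg bond order in the IAO basis, by charge the IAO charge, at B3LYP-D3(BJ)/def2-SVP. The two new bonds stand at a C1-C4 bond order of 0.52 at the transition state and a C8-O2 bond order of 0.12. Within the two ketene units the optimised structure carries a C1-C8 bond order of 1.26 and a C4-O2 bond order of 1.50. Between the partners, partner A has given up 0.40 e of charge at the transition state, and partner B has taken up 0.40 e of charge at the transition state. As for the course of the path, along the path the bonds change in one stage, and along the path C8-O2 lags behind C1-C4. C1-C4 has covered 53% of the way to its product bond order at the transition state, and C8-O2 has covered 12% of the way to its product bond order. On average the two forming bonds stand at 33% of their change in bond order. The blind forecast that the transition state would be early holds: the saddle point is early. For steps of this kind the more reliable ωB97M-V/def2-TZVP puts the reaction energy about 7 kcal/mol lower than B3LYP-D3(BJ)/def2-TZVP does, which would make it about -37 kcal/mol for this step.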